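Question: in the step `C[N-:3][N+:4]#[C:8]c1cc(F)cc(F)c1.c1csc([CH:5]=[O:1])c1>>C[N:3]1[N:4]=[C:8](c2cc(F)cc(F)c2)[O:1][C@@H:5]1c1cccs1`, which bonds are made, which are lost, and what sits at the reacting atoms? As drawn, from left to right, this step is a 1,3-dipolar cycloaddition of a nitrile imine to a carbonyl group.

Two bonds have to be made, C8-O1 and N3-C5. No pair of atoms bonded on the left comes apart; what is lost is bond multiplicity, as C8-N4 drops to a double bond and O1-C5 drops to a single bond. The left-hand partner is the nitrile imine `C[N-:3][N+:4]#[C:8]c1cc(F)cc(F)c1`. Its reacting chain runs from N3 through N4 to C8. N3 carries a methyl group and a formal negative charge. N4 carries a formal positive charge and a triple bond to C8. C8 carries a phenyl ring with two fluorine atoms, both meta to the ring carbon bonded to C8. The other partner is the aldehyde `[O:1]=[CH:5]c1cccs1`, in which C5 bears one hydrogen, a double bond to O1 and a thiophene ring, joined through the ring carbon next to sulfur. The right-hand side is one molecule, `C[N:3]1[N:4]=[C:8](c2cc(F)cc(F)c2)[O:1][C@@H:5]1c1cccs1`, with a five-membered ring of O1, C5, N3, N4 and C8. N3 and N4 bear no formal charge there. C5 is now bonded to O1, N3, the thiophene ring and one hydrogen, four different partners, and the drawing gives this centre one definite configuration. C8 is bonded to O1, to the fluorinated phenyl ring and, by its double bond, to N4.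

Both levels are run on one set of geometries, from B3LYP-D3(BJ)/def2-SVP; reaction energies are differences between the separate, relaxed molecules of the two sides; the comparison is of electronic energies in the gas phase. From B3LYP-D3(BJ)/def2-SVP to ωB97M-V/def2-TZVP this step's reaction energy goes from -51.2 kcal/mol to -58.7 kcal/mol, a shift of -7.5 kcal/mol. Over 80 counted steps of this class, the median shift is -6.0 kcal/mol and eight of ten fall between -7.6 kcal/mol and -5.0 kcal/mol; among those counted, this step lies inside that span. Given a further step of the class, the class's rule gives that step's reaction energy at ωB97M-V/def2-TZVP as the one at B3LYP-D3(BJ)/def2-SVP less 6.0 kcal/mol, usually to within 1.6 kcal/mol (how far that span reaches from its median); that margin is on the change of level alone. On this step: -51.2 kcal/mol less 6.0 kcal/mol gives -57.2 kcal/mol; the value computed at ωB97M-V/def2-TZVP is -58.7 kcal/mol; the difference, 1.5 kcal/mol, is inside the margin; if the 6.0 kcal/mol is left out, the gap comes to 7.5 kcal/mol.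

How often such an estimate holds was counted on some computed cases of the class; for further cases it may hold less often.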